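On seeing `C[N-:1][N+:6]#[C:7]c1ccc(F)cc1.CC(=O)[C:9]#[CH:4]>>CC(=O)[c:9]1[c:7](-c2ccc(F)cc2)[n:6][n:1](C)[cH:4]1`, the forecaster thought of an electron-rich dipole meeting an electron-poor triple bond.

As drawn, from left to right, this step is a 1,3-dipolar cycloaddition of a nitrile imine to an alkyne.

Partner A is `C[N-:1][N+:6]#[C:7]c1ccc(F)cc1`, which bears N1, N6 and C7, and partner B is `[CH:4]#[C:9]C(C)=O`, which bears C4 and C9. In partner A the atoms run N1, N6, C7 in a chain, with a triple bond between N6 and C7, a formal negative charge on N1 and a formal positive charge on N6. N1 carries a methyl group and C7 carries the fluorophenyl ring. In partner B a triple bond joins C9 and C4. C9 carries the acetyl group and C4 carries a hydrogen. Two bonds form, C7-C9 and N1-C4. The product holds a ring of five atoms, made up of N1, N6, C7, C9 and C4.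

Which new bond should be the shorter one at the transition state? The forecaster reasoned that the acetyl group would polarize the triple bond and make C4 the electrophilic end. It reasoned that N1, with its formal negative charge, would be the natural partner for C4. The forecaster expected N1-C4 to be the more advanced bond and C7-C9 to stay noticeably longer.

How high should the barrier be? The forecaster judged that a reactive dipole and an activated alkyne should face a small electronic hurdle. It reasoned that bringing two molecules together should add a large penalty in entropy. The forecaster expected the barrier to come from that hurdle and that penalty combined.

Where on the path should the transition state sit? The forecaster reasoned that a strongly exergonic step should have an early transition state, with both forming bonds still long.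

How high is the climb in the calculation? Energies are given in free energy (low modes after Grimme, 1 M) at ωB97M-V/def2-TZVP//B3LYP-D3(BJ)/def2-SVP in the gas phase and a barrier is counted from the separated molecules, unless something else is named. The path runs in one stage. The calculation gives a barrier of 14.4 kcal/mol at ωB97M-V/def2-TZVP//B3LYP-D3(BJ)/def2-SVP in the gas phase, in free energy (low modes after Grimme, 1 M), above the separated molecules. The blind forecast of 19.0 kcal/mol for the barrier in free energy (low modes after Grimme, 1 M) above the separated molecules at ωB97M-V/def2-TZVP//B3LYP-D3(BJ)/def2-SVP in the gas phase turned out 4.6 kcal/mol too high.

What does it cost to bring each partner to its shape at the saddle point? The electronic distortion energy of partner B at B3LYP-D3(BJ)/def2-SVP in the gas phase, 4.6 kcal/mol, is smaller than that of partner A, 9.3 kcal/mol. Next comes an electronic interaction energy of -16.3 kcal/mol between the two distorted partners at the transition state at B3LYP-D3(BJ)/def2-SVP in the gas phase.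

And the two new bonds at that point? The optimised structure has a C7-C9 distance of 2.56 Å at the transition state. The forecast of 2.55 Å for C7-C9 turned out 0.01 Å too short, which counts as a hit. The same structure has an N1-C4 distance of 2.20 Å. The forecast of 2.25 Å for N1-C4 turned out 0.05 Å too long, which counts as a hit.

Where do these bonds end up? The finished ring has a C7-C9 distance of 1.45 Å at the product end of the path and an N1-C4 distance of 1.34 Å. For the step as a whole, the computed figure is a reaction energy of -97.7 kcal/mol at ωB97M-V/def2-TZVP//B3LYP-D3(BJ)/def2-SVP in the gas phase, in free energy (low modes after Grimme, 1 M), between the separate, relaxed molecules of the two sides.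

What passes between the partners on the way? For the charges and bonds that come next, bond orders are Wiberg bond orders in the IAO basis and charges are IAO charges, at B3LYP-D3(BJ)/def2-SVP. Among the frontier orbitals, the gap from the HOMO of partner A to the LUMO of partner B at B3LYP-D3(BJ)/def2-SVP, 4.2 eV, is smaller than the gap from the HOMO of partner B to the LUMO of partner A at B3LYP-D3(BJ)/def2-SVP, 5.9 eV. Partner A has given up 0.16 e of charge at the transition state, and partner B has taken up 0.16 e of charge at the transition state.

How far have the bonds come at the saddle point? The bond order of C7-C9 at the transition state, 0.13, is smaller than that of N1-C4, 0.26. Inside the partners, the calculation has N6-N1 with a bond order of 1.41 at the transition state, C7-N6 with a bond order of 2.14 and C9-C4 with a bond order of 2.56. C7-C9 stands at 10% of its change in bond order, and N1-C4 stands at 18% of its change in bond order. The two forming bonds have made 14% of their change in bond order on average. The blind forecast that the transition state would be early holds: this is an early transition state.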